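I am looking at this step, `C[C@@H:2](c1ccoc1)/[CH:5]=[CH:4]\[CH:3]=[CH2:8]>>C/[C:2](c1ccoc1)=[CH:5]/[CH:4]=[CH:3]\[CH3:8]`: which bonds change, and how high is its barrier?

Take the bonds that have to be made and broken. H2-C8 forms and H2-C2 breaks: one bond forms, one bond breaks, and everything else is a change of order along the carbon chain.

Read the reactant outward from C2. This carbon carries four different groups: a methyl group, a furan ring, the hydrogen H2 and the chain carbon C5, and it is a stereocentre as drawn. The furan ring, five atoms with its oxygen, carries no label, and none of its bonds is on the list of changes. From C5 the chain runs on to C4, C3 and C8, with a double bond between C5 and C4, a single bond between C4 and C3, and a double bond between C3 and C8. C8 is a methylene end. The double bond between C5 and C4 is drawn cis, with C2 and C3 on the same side.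

Now walk along the chain and count what the shift asks of each link. C2 gives up H2, and C2-C5 rises to a double bond. C5-C4 drops to a single bond. C4-C3 rises to a double bond. C3-C8 drops to a single bond, and C8 takes up H2 as its third hydrogen, which makes it a methyl group.

In the product, C2 bears the methyl group, the furan ring and the double bond to C5, and the stereocentre is gone. The double bond between C4 and C3 is drawn cis as well, with C5 and C8 on the same side. Double and single bonds alternate along the chain in both structures, and the pair of double bonds has moved one atom towards C2. The whole event is a hydrogen passing from one end of a five-carbon chain to the other, with the double bonds shifting along with it. That leaves the height of the barrier.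

No structure was relaxed in a solvent: each number there rests on single points at the gas-phase geometries and is set against the gas phase; energies are electronic, at B3LYP-D3(BJ)/def2-SVP, the barrier counted from the minimum at the reactant end of the path; 0.5 kcal/mol or less counts as about the same.

For the passage of H2 from C2 to C8, the calculation gives a barrier of 30.6 kcal/mol in the gas phase.

Acetonitrile raises the barrier by 0.2 kcal/mol in the conductor-like model and leaves it unchanged to the tenth of a kcal/mol in SMD: both count as about the same as in the gas phase.

Toluene raises the barrier by 0.1 kcal/mol in the conductor-like model and lowers it by 0.1 kcal/mol in SMD: both count as about the same as in the gas phase.

Between the two solvents in the conductor-like model the barrier differs by 0.1 kcal/mol, which counts as about the same.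

The charges are IAO charges.

The named atoms are, as drawn, the chain carbons C2, C5, C4, C3 and C8 and the hydrogen H2: at them H2-C8 forms, H2-C2 breaks, C2-C5 and C4-C3 rise to double bonds, and C5-C4 and C3-C8 drop to single bonds.

The named atoms bear about as much charge, whatever its sign, at the transition state as at the reactant end of the path.

Of every 100 steps computed alike whose named atoms bear about as much charge, signs aside, at the transition state, acetonitrile in the conductor-like model lowers the barrier in 51, leaves it about the same in 33 and raises it in 16: this step is one of the 33 with about the same barrier; in SMD acetonitrile leaves this step's barrier about the same.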